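Which bonds change in this amine oxide, and how high is the barrier of the step?

Start by reading the groups off the drawing: `CCC(=O)[C@H:3]([CH:1]=[CH2:8])[N+:6](C)(C)[O-:4]>>CCC(=O)/[CH:3]=[CH:1]/[CH2:8][O:4][N:6](C)C`. As drawn, from left to right, this step is a [2,3]-Meisenheimer rearrangement of an allylic amine oxide. In the reactant, C3 is a stereocentre carrying a hydrogen, the carbonyl carbon of an ethyl ketone, the vinyl group made up of C1 and C8, and N6. N6 bears two methyl groups and O4; N6 has a formal positive charge, and O4 a formal negative charge. C1 stands next to C3 and is double-bonded to C8, the methylene end of the vinyl group. Now follow the changes. O4 and C8 are the two atoms that meet: the C8-O4 bond forms, and C3-N6 breaks. C1-C3 rises to a double bond, and C8-C1 drops to a single bond. In the product, `CCC(=O)/[CH:3]=[CH:1]/[CH2:8][O:4][N:6](C)C`, the formal charges are gone and O4 links C8 to N6. The new double bond stands trans, with the carbonyl group on C3 and C8 on C1.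

B3LYP-D3(BJ)/def2-SVP, gas phase, for energies, geometries and harmonic frequencies alike; in this class one molecule passes through the saddle point, and both barriers count from the reactant at its lowest located minimum. No vibration is ever at rest; what all of them keep at absolute zero is the zero-point energy, and its change enters the barrier. On this step a correction of -1.1 kcal/mol links the electronic barrier, 8.8 kcal/mol, to the barrier with zero-point energy, 7.7 kcal/mol. With 91 of the class's steps counted the median correction is -1.5 kcal/mol; four in five range from -1.9 kcal/mol to -0.9 kcal/mol; the step told here lies inside that range. Take 1.5 kcal/mol off a further step's electronic barrier to estimate its barrier with zero-point energy; of the class's counted steps at least four in five lay within the margin, 0.6 kcal/mol. What the median correction gives here, 7.3 kcal/mol, misses the computed 7.7 kcal/mol by 0.4 kcal/mol: inside the margin. This step's electronic barrier is better taken from ωB97M-V/def2-TZVP, which on the same geometries gives 18.3 kcal/mol.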